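On seeing `C[C:9](C)=[O+:8][O-:2].N#Cc1cccc(C[OH:3])c1>>C[C:9](C)([O:8][OH:2])[O:3]Cc1cccc(C#N)c1`, the forecaster reasoned that O3 would attack C9 and that O2 would take up H3. As drawn, from left to right, this step is a gas-phase addition of the O-H bond of a single water or alcohol molecule across a carbonyl oxide. Partner A is `C[C:9](C)=[O+:8][O-:2]`, which bears O2, O8 and C9, and partner B is `N#Cc1cccc(C[OH:3])c1`, which bears H3 and O3. In the drawing of partner A, C9 is bonded to two methyl carbons and doubly to O8, which bears a formal positive charge, and O2 on O8 bears a formal negative charge. Partner B is a primary benzylic alcohol with a cyano group in the meta position of the ring. In the product, C9 has four single bonds, to the two methyl carbons, O8 and O3, and O2 carries the former H3. Two bonds form, C9-O3 and O2-H3, and one breaks, O3-H3, while C9-O8 drops to a single bond.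

The two methyl groups on C9 should push electron density into the dipole and should make C9 harder for O3 to reach; both effects should slow the attack of O3. The cyano group should draw electron density from the ring; that would make O3 a weaker nucleophile and H3 a better proton donor, and the forecaster expected these effects to cancel in part. The forecaster assumed a starting complex with H3 already directed at O2. The free-energy cost was thought to lie in bringing O3 within bonding distance of C9 and in losing the remaining translational and rotational freedom. The forecaster inferred a barrier above that complex from these costs. The forecaster pictured O2 as strongly basic. H3 should then have moved noticeably from O3 at the transition state and should still be short of O2. The step should be clearly exergonic and should demand real rearrangement at C9. The forecaster concluded that the transition state would be central.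

Now the calculation. Barriers are counted from the complex of the two partners; unless something else is named they are given in free energy (low modes after Grimme, 1 M), in the gas phase, at ωB97M-V/def2-TZVP//B3LYP-D3(BJ)/def2-SVP. The saddle point of the step has a single imaginary frequency of 652i cm-1. The climb to it is given by a barrier in free energy (low modes after Grimme, 1 M) above the complex of the two partners at ωB97M-V/def2-TZVP//B3LYP-D3(BJ)/def2-SVP in the gas phase that comes to 12.9 kcal/mol. The blind forecast of 11.0 kcal/mol for the barrier in free energy (low modes after Grimme, 1 M) above the complex of the two partners at ωB97M-V/def2-TZVP//B3LYP-D3(BJ)/def2-SVP in the gas phase lies 1.9 kcal/mol under the calculated value and counts as a hit. Across the whole step the calculation has a reaction energy in free energy (low modes after Grimme, 1 M) between the minima at the two ends of the path at ωB97M-V/def2-TZVP//B3LYP-D3(BJ)/def2-SVP in the gas phase that comes to -20.1 kcal/mol.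

The geometry comes next, beginning with the bond that H3 leaves. The alcohol starts with an O3-H3 distance of 0.99 Å at the reactant end of the path, and the optimised saddle point has an O3-H3 distance of 1.13 Å at the transition state. The forecast of 1.08 Å for O3-H3 is 0.05 Å shorter than the calculated value and counts as a hit. The bond that H3 makes to O2 ends with an O2-H3 distance of 0.98 Å at the product end of the path, and the saddle point has an O2-H3 distance of 1.34 Å at the transition state. The forecast of 1.38 Å for O2-H3 is 0.04 Å longer than the calculated value and counts as a hit. The carbon-oxygen bond that joins the partners shows a C9-O3 distance of 2.02 Å, and the product end has a C9-O3 distance of 1.43 Å at the product end of the path.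

What does it cost to bring the partners into these shapes? The electronic distortion energy of partner B at B3LYP-D3(BJ)/def2-SVP in the gas phase, 15.2 kcal/mol, is smaller than that of partner A, 19.2 kcal/mol. Set against these two costs stands an electronic interaction energy of -41.9 kcal/mol between the two distorted partners at the transition state at B3LYP-D3(BJ)/def2-SVP in the gas phase.

For the electrons, the charges are IAO charges and the bond orders are of Wiberg's kind, in the IAO basis, at B3LYP-D3(BJ)/def2-SVP. Between the partners, the saddle point has a net charge of 0.01 e on partner A at the transition state and a net charge of -0.01 e on partner B at the transition state. The carbon under attack carries a charge of 0.36 e on C9 at the reactant end of the path, and the saddle point puts a charge of 0.42 e on C9 at the transition state there. The attacking oxygen carries a charge of -0.56 e on O3 at the reactant end of the path, and at the saddle point it has a charge of -0.50 e on O3 at the transition state.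

The bonds themselves come last. At the saddle point they carry a bond order of 0.33 for C9-O3, a bond order of 0.36 for O2-H3 and a bond order of 0.53 for O3-H3, and the bond from C9 to O8 has a bond order of 1.32 for C9-O8. In the motion across the saddle point, O2-H3 makes up 59% of the stretching of the three forming and breaking bonds in the imaginary mode, and O3-H3 makes up 35% of the stretching of the three forming and breaking bonds in the imaginary mode. Along the path the bonds change in one stage. The three forming and breaking bonds have made 32% of their change in bond order on average at the transition state, with a synchronicity of 0.95 at the transition state. Turning to the position of the saddle point along the path, the blind forecast that the transition state would be central does not hold: the saddle point is early.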